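A: In the reactant `O=[c:5]1[o:3][n:9][c:8](-[c:1]2ccoc2)[o:4]1` the ring has five atoms. C5 carries the exocyclic oxygen and has O3 and O4 as ring neighbours. N9 is bound to O3 and to C8. C8 also bears the furan ring through C1.

B: And the change as drawn?

A: The step as drawn is `O=[c:5]1[o:3][n:9][c:8](-[c:1]2ccoc2)[o:4]1>>O=[C:5]=[O:3].c1c[c:1]([N:9]=[C:8]=[O:4])co1`. C1-N9 forms, while C1-C8, N9-O3 and C5-O4 break.

As drawn, from left to right, this step is a loss of carbon dioxide from a dioxazolone to an isocyanate (the Lossen type).

B: What would one expect from those structures?

A: The forecaster reasoned that N9-O3 would be the weakest link. The forecaster reasoned that the release of carbon dioxide would be a large driving force. It expected C5-O4 and N9-O3 to change sooner than C1-N9.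

B: And the move of C1?

A: The forecaster argued that C1 could swing over to N9 only once the nitrogen had lost its oxygen partner.

B: What shape would that give the path?

A: The forecaster expected a transition state roughly midway with the ring bonds stretched and the new carbon-nitrogen bond still long. It pictured a second phase behind that point where the migration would complete. That phase would divide the route into two stages. The forecaster reasoned that cleaving the ring would set the main barrier.

B: Then let us follow the calculation. What are the terms?

A: For the numbers, unless something else is named, an energy here is an electronic energy at B3LYP-D3(BJ)/def2-SVP in the gas phase, and a barrier is counted from the minimum at the reactant end of the path. The bond orders are of Wiberg's kind, in the IAO basis.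

B: Take C5-O4 and N9-O3 on the way up: where do they stand?

A: 24% into the stretch of the path in which the bonds change, the electronic energy at B3LYP-D3(BJ)/def2-SVP in the gas phase stands at 36.5 kcal/mol above the minimum at the reactant end of the path; C1-N9 is 2.23 Å long (bond order 0.07), C1-C8 is 1.49 Å long (0.95), N9-O3 is 1.76 Å long (0.60), C5-O4 is 1.94 Å long (0.38).

B: Where does the transition state lie?

A: The transition state comes at 36% of the stretch of the path in which the bonds change. The blind forecast that the transition state would be central holds: judged by how far the bond changes have come at the transition state, 45% on average (under 40% early, over 60% late), the transition state is central; the per cent of the stretch says where it lies on the way, which is another measure.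

B: How high is that saddle point?

A: In the calculation it carries a barrier of 43.4 kcal/mol in electronic energy above the minimum at the reactant end of the path at ωB97M-V/def2-TZVP//B3LYP-D3(BJ)/def2-SVP in the gas phase. Next to it stands a barrier of 40.7 kcal/mol in electronic energy above the minimum at the reactant end of the path at B3LYP-D3(BJ)/def2-SVP in the gas phase. The blind forecast of 36.0 kcal/mol for the barrier in electronic energy above the minimum at the reactant end of the path at B3LYP-D3(BJ)/def2-SVP in the gas phase came out 4.7 kcal/mol too low.

B: Do the bonds change together or one after the other?

A: The blind forecast that C5-O4 would change before C1-N9 along the path holds: along the path C5-O4 changes before C1-N9.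

B: At what points do C5-O4 and C1-N9 reach the middle of their change?

A: C5-O4 reaches half of its change at 18% of the stretch of the path in which the bonds change, and C1-N9 reaches half of its change at 62% of that stretch.

B: How many stages does the path have?

A: The blind forecast that the path would run in two stages does not hold: along the path the bonds change in one stage.

B: What has become of C1-N9 and C1-C8 further along?

A: 50% into the stretch of the path in which the bonds change, the electronic energy at B3LYP-D3(BJ)/def2-SVP in the gas phase stands at 35.9 kcal/mol above the minimum at the reactant end of the path; C1-N9 is 1.94 Å long (bond order 0.37), C1-C8 is 1.53 Å long (0.77), N9-O3 is 2.18 Å long (0.11), C5-O4 is 2.32 Å long (0.08). At 50% of that stretch the path is not yet at its end: the energy there lies 80.2 kcal/mol above the minimum at the product end of the path. End to end, the calculation gives a reaction energy of -44.3 kcal/mol in electronic energy between the minima at the two ends of the path at B3LYP-D3(BJ)/def2-SVP in the gas phase.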